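The moving part is a single bond between aromatic rings. I find it in every drawing here, and I start there each time. In each the step is the passage of two joined aromatic rings through a common plane. My figures all come from one place. Both geometries and energies were computed with OrbMol v2, a neural network potential. Now I read the drawings atom by atom.

Compound P, `[c:6]1([c:4](-[c:5]2[s:1]c(N)c(C(=O)c3ccc(cc3)Cl)[c:3]2CC(C)(C)C)[cH:7]ccc1)[CH3:2]`, turns about C4-C5. C4 lies in a benzene ring and C5 lies in a thiophene ring. Of the four atoms beside the axis of compound P, C6 bears a methyl group, C7 bears a hydrogen, C3 bears a methylene carbon and S1 is bare. That methylene carbon leads on to a tert-butyl group. The thiophene ring also carries an amino group on the carbon beside S1. Its remaining carbon holds a benzoyl group with chlorine at the para position. In the flat form of compound P C6 lines up with S1, and C7 with C3.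

Compound Q, `CC(=O)NC[c:8]1[c:9]([cH:13]cc(C2CC2)c1)-[n:11]1[c:15](C)nn[c:10]1[CH3:14]`, turns about N11-C9. C9 lies in a benzene ring and N11 lies in a triazole ring. The other ring nitrogens of the triazole sit side by side, opposite N11. Next to the axis of compound Q, C10 bears a methyl group, C15 bears a methyl group, C8 bears a methylene carbon and C13 bears a hydrogen. That methylene carbon leads to the nitrogen of an acetamide group. A cyclopropyl ring sits on the benzene ring, meta to C8. At the saddle point C10 of compound Q faces C13 and C15 faces C8.

Compound R, `c12nccc(c2ccc(Cl)c1)NCC[n:21]1[c:22](-[c:17]2[s:18]cc[c:23]2[CH3:16])[cH:20]nc1`, turns about C17-C22. C17 lies in a thiophene ring and C22 lies in an imidazole ring. Of the four atoms beside the axis of compound R, S18 is bare, C23 bears a methyl group, C20 bears a hydrogen and N21 bears a methylene carbon. That methylene carbon starts an ethylene chain. The chain ends at an amino nitrogen on a quinoline ring system, and that ring system carries a chlorine. Going through the plane brings C23 of compound R past C20 and S18 past N21.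

That completes my reading of the drawings. The molecules differ in more than the groups next to the axis. Now I ask what I came to ask. How do the barriers rank? Each molecule has a single computed saddle point here, and more may exist. I walk each path from the form it leaves, through the transition state, to the form it reaches. Counting starts at the first minimum, in gas-phase electronic energy.

I begin with a barrier of 14.6 kcal/mol for compound P, and I write it down. Each barrier comes from one starting conformer only. I follow the geometry along that path. At the saddle point the twist about C4-C5 of compound P comes to 4°; it is about 65° in the form it leaves and about 60° in the form it reaches. Where C6 of compound P passes S1, the nearest approach is H2···S1 at 2.60 Å. The second minimum of compound P sits 1.0 kcal/mol above the first.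

Next I write down a 32.1 kcal/mol barrier for compound Q. At the saddle point the twist of one ring against the other of compound Q comes to 5°; it is about 85° in the form it leaves and about 85° in the form it reaches. At the transition state, where C10 of compound Q meets C13, H14···H13 is down to 1.86 Å. End minus start of compound Q is 0.0 kcal/mol, too little to call one the lower.

Last I come to a saddle point 5.3 kcal/mol above the start for compound R. The angle between the two ring planes of compound R moves from about 35° through 19° in the transition structure to about 60°. Where C23 of compound R passes C20, H16···H20 closes to 2.24 Å at the saddle. The end of compound R lies at 0.4 kcal/mol against the start, which counts as level.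

I also keep in mind where these energies get their level. The potential stands in for ωB97M-V in def2-TZVPD. I set the barriers side by side and read off the ranking. The barriers rise in the order compound R, compound P, compound Q.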